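The reactant, drawn as `C=[C:7](/[N:1]=[N:5]/C)[CH:6]=O`, is a small azo compound: C7 carries a methylene group, the formyl group through its carbon C6, and the azo nitrogen N1, while the other azo nitrogen, N5, carries a methyl group. The product is drawn as `C=[C:7]=[N:1][N:5](C)[CH:6]=O`. In this step a carbon-nitrogen bond forms, a carbon-carbon bond breaks, a carbon-nitrogen single bond becomes a double bond and a nitrogen-nitrogen double bond becomes a single bond; the steps of its class, steps that start from one molecule, taken from a public data set and computed anew, all share this pattern of bonds between the same elements. In the steps of one class the same bonds change and the same ones share an atom; the members have at most 10 non-hydrogen atoms.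

In the reactant, N1 and N5 are joined by a double bond, and C7 is an alkene carbon whose double bond runs to the methylene carbon. C6 is an aldehyde carbon: it bears one hydrogen and a doubly bonded oxygen, and its remaining bond runs to C7. The reacting atoms make up the open chain C6, C7, N1, N5, with C6 and N5 at its two ends. The bond C6-N5 forms between those two ends, and C7-C6 breaks. C7-N1 rises to a double bond, and N1-N5 drops to a single bond. At the saddle point the four reacting atoms form a ring of four atoms. New in the product are the formyl group on N5, which now bears three single bonds, and a cumulated chain in which C7 holds one double bond to the methylene carbon and one to N1.

The two barriers told here count from the minimum at the reactant end of the path; in this class one molecule passes through the saddle point; all at B3LYP-D3(BJ)/def2-SVP, geometries and harmonic frequencies too, as an ideal gas at 298.15 K and 1 atm. A free energy of activation holds more than the electronic barrier: the changes in zero-point energy and thermal enthalpy, and the entropy change times minus the temperature. This step's barrier is 45.3 kcal/mol in electronic energy and 44.6 kcal/mol in free energy: a correction of -0.7 kcal/mol. 31 of this class's steps give a median correction of -1.6 kcal/mol; their middle four fifths span -2.7 kcal/mol to -0.6 kcal/mol; the step told here lies inside that range. Taking 1.6 kcal/mol off the electronic barrier of each of these steps gave the one in free energy to within 1.1 kcal/mol in at least four cases in five: the margin to keep. 45.3 kcal/mol less 1.6 kcal/mol leaves 43.7 kcal/mol; computed: 44.6 kcal/mol; the gap, 0.9 kcal/mol, lies inside the margin.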